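Start with the groups on the reacting atoms, read straight off the drawing: `[CH:5]#[N+:9][CH2-:2].CS/[CH:7]=[CH:1]/C>>CS[C@H:7]1[CH2:2][N:9]=[CH:5][C@@H:1]1C`. As drawn, from left to right, this step is a 1,3-dipolar cycloaddition of a nitrile ylide to an alkene.

The ylide is a chain of three atoms whose only substituents are hydrogens. C5 carries one hydrogen and a triple bond to N9. N9 sits in the middle of the chain, carries the formal positive charge and bears no hydrogen. C2 is a methylene end, bonded to N9, with the formal negative charge. So the two ends of the chain are both carbons, C5 with one hydrogen and C2 with two.

The alkene has two reacting carbons, each with one hydrogen and one group. C7 bears a methylthio group, which puts sulfur directly on a reacting atom. C1 bears a methyl group. The double bond C1-C7 is drawn trans, with the methylthio and methyl groups on opposite sides of it.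

Now the pairing, which the labels fix. C5 goes to the methyl-bearing carbon: C5-C1 forms. C2 goes to the sulfur-bearing carbon: C2-C7 forms. That makes two new carbon-carbon bonds, one at each end of the ylide. C1-C7 drops to a single bond. The carbon-nitrogen triple bond of the ylide is drawn as a double bond on the product side.

The product holds a new five-membered ring with one nitrogen in it, and it is neutral as drawn. Its one double bond joins N9 and C5, and the two former alkene carbons are now stereocentres, with methylthio on C7 and methyl on C1.

In this class two molecules meet at the saddle point; level, geometries and harmonic frequencies: B3LYP-D3(BJ)/def2-SVP; ideal gases, 298.15 K, 1 atm each; barriers count from the separated molecules. From electronic to Gibbs free energy a barrier adds three changes: zero-point energy, thermal enthalpy, and entropy times minus the temperature. In electronic energy 5.0 kcal/mol, in free energy 18.3 kcal/mol: this reaction's correction comes to +13.3 kcal/mol. Two molecules become one unit at the saddle point, so free motion turns into vibration: the entropy term alone comes to +12.5 kcal/mol. 104 reactions of the class are counted: their median correction is +13.2 kcal/mol, and four of five run from +12.6 kcal/mol to +13.8 kcal/mol; here it lies inside that range. What to try on a further reaction of the class: add 13.2 kcal/mol, allow a margin of 0.6 kcal/mol; at least four cases in five stayed inside that. Here: 5.0 kcal/mol plus 13.2 kcal/mol makes 18.2 kcal/mol, against 18.3 kcal/mol computed: 0.1 kcal/mol apart, inside the margin.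

How often such an estimate holds was counted on some computed cases of the class; for further cases it may hold less often.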